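I read the groups off the drawing: `Fc1c(F)c(F)c([N:5]=[N+:3]=[N-:9])c(F)c1F.C[C:6](C)=[CH:4]OC(F)(F)F>>C[C:6]1(C)[N:9]=[N:3][N:5](c2c(F)c(F)c(F)c(F)c2F)[C@H:4]1OC(F)(F)F`. N5 carries the pentafluorophenyl ring. N9 is the free end of the azide, and N3 sits between them. C4 carries one hydrogen and the trifluoromethoxy group. C6 carries two methyl groups. Two bonds form: N5-C4 and N9-C6. C4-C6 drops to a single bond, and so does N5-N3. The product ring has five atoms: C4, C6, N9, N3 and N5.

The step drawn here, read from left to right, is a 1,3-dipolar cycloaddition of an azide to an alkene.

What would one expect from the structures alone? The forecaster reasoned that the pentafluorophenyl ring should leave the azide poor in electrons. It reasoned that the oxygen at C4 and the methyl groups at C6 should make the alkene rich in electrons. That polar match was expected to lower the barrier. The forecaster expected the groups on C4 and C6 to cost a little. It expected the lost conjugation at the oxygen to cost a little too. It judged that the match should outweigh both costs.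

For the reaction energy, the forecaster reasoned that two new sigma bonds should replace two weak pi interactions. It assumed that the five-membered ring would carry a small penalty. It expected the groups on that ring to trim the gain slightly. It concluded that the step should be strongly downhill.

Now I need a number. Unless something else is named, an energy here is an electronic energy at ωB97M-V/def2-TZVP on geometries from B3LYP-D3(BJ)/def2-SVP in the gas phase and a barrier is counted from the separated molecules. The calculation gives an 18.6 kcal/mol barrier at ωB97M-V/def2-TZVP//B3LYP-D3(BJ)/def2-SVP in the gas phase, in electronic energy, above the separated molecules. The blind forecast of 15.0 kcal/mol for the barrier in electronic energy above the separated molecules at ωB97M-V/def2-TZVP//B3LYP-D3(BJ)/def2-SVP in the gas phase turned out 3.6 kcal/mol too low.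

I commit to that as my start and change the kind of energy one term at a time. With zero-point energy I get a 19.5 kcal/mol barrier at ωB97M-V/def2-TZVP//B3LYP-D3(BJ)/def2-SVP in the gas phase, in electronic energy with zero-point energy, above the separated molecules. Enthalpy brings a 19.1 kcal/mol barrier at ωB97M-V/def2-TZVP//B3LYP-D3(BJ)/def2-SVP in the gas phase, in enthalpy, above the separated molecules. Then free energy: I read a 33.0 kcal/mol barrier at ωB97M-V/def2-TZVP//B3LYP-D3(BJ)/def2-SVP in the gas phase, in free energy (harmonic, 1 atm), above the separated molecules. With the low modes treated after Grimme, I read a 34.5 kcal/mol barrier at ωB97M-V/def2-TZVP//B3LYP-D3(BJ)/def2-SVP in the gas phase, in free energy (low modes after Grimme, 1 atm), above the separated molecules.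

Now the standard state. It is the reference condition at which each species is counted in a free energy, and for dissolved molecules that condition is a fixed concentration in place of a fixed pressure. On the molar standard state, the harmonic treatment has a 31.1 kcal/mol barrier at ωB97M-V/def2-TZVP//B3LYP-D3(BJ)/def2-SVP in the gas phase, in free energy (harmonic, 1 M), above the separated molecules. The Grimme treatment there has a 32.6 kcal/mol barrier at ωB97M-V/def2-TZVP//B3LYP-D3(BJ)/def2-SVP in the gas phase, in free energy (low modes after Grimme, 1 M), above the separated molecules.

Next I hold the structures still and swap the method. Keeping the structures of the saddle point and of the minima on both sides as B3LYP-D3(BJ)/def2-SVP gave them, the barrier in electronic energy above the separated molecules in the gas phase is 12.3 kcal/mol at B3LYP-D3(BJ)/def2-SVP, 22.4 kcal/mol at M06-2X/def2-TZVP, 21.9 kcal/mol at ωB97X-D/def2-TZVP and 18.6 kcal/mol at ωB97M-V/def2-TZVP. I take the shifts against the geometry's own level one at a time. In electronic energy in the gas phase, the change from B3LYP-D3(BJ)/def2-SVP to M06-2X/def2-TZVP//B3LYP-D3(BJ)/def2-SVP raises the barrier, counted from the separated molecules, by 10.1 kcal/mol. Likewise, in electronic energy in the gas phase, the change from B3LYP-D3(BJ)/def2-SVP to ωB97X-D/def2-TZVP//B3LYP-D3(BJ)/def2-SVP raises the barrier, counted from the separated molecules, by 9.6 kcal/mol.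

Going from the gas phase to a conductor-like polarizable continuum model of toluene at B3LYP-D3(BJ)/def2-SVP, in electronic energy, moves the barrier, counted from the separated molecules, by 0.8 kcal/mol: the two values count as about the same. Next, going from the gas phase to the SMD (solvation model based on density) continuum model of toluene at B3LYP-D3(BJ)/def2-SVP, in electronic energy, moves the barrier, counted from the separated molecules, by 0.5 kcal/mol: the two values count as about the same. Then the second medium: going from the gas phase to a conductor-like polarizable continuum model of acetonitrile at B3LYP-D3(BJ)/def2-SVP, in electronic energy, raises the barrier, counted from the separated molecules, by 1.4 kcal/mol. Finally, going from the gas phase to the SMD (solvation model based on density) continuum model of acetonitrile at B3LYP-D3(BJ)/def2-SVP, in electronic energy, moves the barrier, counted from the separated molecules, by 0.2 kcal/mol: the two values count as about the same.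

Now, where does the step lead? The geometry's own level has a -19.4 kcal/mol reaction energy at B3LYP-D3(BJ)/def2-SVP in the gas phase, in electronic energy, between the minima at the two ends of the path. The path has a -27.6 kcal/mol reaction energy at ωB97M-V/def2-TZVP//B3LYP-D3(BJ)/def2-SVP in the gas phase, in electronic energy, between the minima at the two ends of the path. The step has a -36.1 kcal/mol reaction energy at ωB97M-V/def2-TZVP//B3LYP-D3(BJ)/def2-SVP in the gas phase, in electronic energy, between the separate, relaxed molecules of the two sides. The blind forecast of -30.0 kcal/mol for the reaction energy in electronic energy between the separate, relaxed molecules of the two sides at ωB97M-V/def2-TZVP//B3LYP-D3(BJ)/def2-SVP in the gas phase turned out 6.1 kcal/mol too high.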